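A: This small ring with one oxygen in it opens to a chain: what changes in the bonds, and how high is the barrier?

B: Start with the groups on the drawing, `C[C@@H:4]1[O:7][CH:3]=[C:6]1C(F)F>>C/[CH:4]=[C:6](\C(F)F)[CH:3]=[O:7]`. On the left, C4 carries a methyl group and one hydrogen and is the one stereocentre of the molecule. Its neighbour C6 carries the difluoromethyl group. C3 carries a single hydrogen, and O7 carries nothing at all: it simply links C3 to C4. Those atoms make up a four-membered ring, which holds the double bond between C3 and C6 and three single bonds.

On the right there is no ring. The chain ends in an aldehyde group, made of C3 with its hydrogen and O7, and that group hangs on C6, which still holds the difluoromethyl group. C6 is now doubly bonded to C4. C4 keeps its methyl group and its hydrogen, and on this side it is no stereocentre. The drawing also fixes the geometry of that double bond.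

Setting the two sides against each other tells us what has to happen. Walk round the ring from C4. O7-C4 breaks, and it is the one bond that goes outright. C6-C4 rises to a double bond. C3-C6 drops to a single bond. O7-C3 rises to a double bond. No bond appears between atoms that were apart, so the skeleton stays as it was: the carbon chain through C4, C6 and C3 stands on both sides, and O7 remains attached at C3. The methyl group, the difluoromethyl group and the hydrogens ride along, and none of their bonds is among those that change.

How high is the saddle point that separates the ring from the open chain?

Each number in a solvent rests on single points at the gas-phase geometries, in electronic energy at B3LYP-D3(BJ)/def2-SVP, and is set against the gas phase; the barrier is counted from the minimum at the reactant end of the path; up to 0.5 kcal/mol counts as about the same. For this ring opening, the calculation finds a barrier of 22.1 kcal/mol in the gas phase. The conductor-like model lowers the barrier by 1.5 kcal/mol in acetonitrile and lowers it by 0.8 kcal/mol in toluene. SMD lowers the barrier by 1.4 kcal/mol in acetonitrile and lowers it by 0.7 kcal/mol in toluene. Which of the two continuum models is used, the conductor-like one or SMD, moves the barrier by no more than 0.5 kcal/mol for either solvent. By charge is meant the IAO charge. The labelled atoms are C3, C4, C6 and O7, the ring atoms as drawn, and at them O7-C4 breaks, O7-C3 and C6-C4 rise to double bonds, and C3-C6 drops to a single bond. The labelled atoms bear 0.20 e more charge, whatever its sign, at the transition state than at the reactant end of the path. Of every 100 steps computed alike whose labelled atoms bear over 0.10 e more charge, signs aside, at the transition state, acetonitrile in the conductor-like model lowers the barrier in 64, leaves it about the same in 20 and raises it in 16: this step is one of the 64 with the lower barrier; in SMD acetonitrile lowers this step's barrier.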